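The bonds to be made in `C[C:9](=[CH2:6])[C:1](C)=[O:5].C1C[CH:2]=[CH:8]O1>>C[C:9]1=[C:1](C)[O:5][C@H:8]2OCC[C@H:2]2[CH2:6]1` are C6-C2 and O5-C8; every other change at the reacting atoms is a change of bond order. The enone `[CH2:6]=[C:9](C)[C:1](C)=[O:5]` supplies the chain of four atoms C6, C9, C1 and O5: C6 is the methylene end, C9 carries a methyl group, C1 is the carbonyl carbon and carries another methyl group, and O5 is the carbonyl oxygen. The cyclic enol ether `[CH:2]1=[CH:8]OCC1` supplies C2 and C8, the two carbons of its double bond, each bearing one hydrogen, in a five-membered ring. C8 is joined to the ring oxygen, and C2 is joined to a ring methylene group. C6, the methylene end, bonds to C2, and O5, the carbonyl oxygen, bonds to C8, the carbon next to the ring oxygen. Three double bonds enter the step and one new double bond leaves it, now between the two methyl-bearing carbons C9 and C1. No hydrogen moves, no atom departs, and no drawn structure bears a formal charge. The product `C[C:9]1=[C:1](C)[O:5][C@H:8]2OCC[C@H:2]2[CH2:6]1` holds a six-membered ring running through C6, C2, C8, O5, C1 and C9, fused along C2-C8 to the original five-membered ring. C8 ends up bearing two oxygens, O5 and the ring oxygen, and C6 is now a ring methylene group linking C2 to C9. C2 and C8 are drawn as stereocentres. At the transition state the reacting atoms form a ring of six atoms, and its shape is exo. How high is the barrier of this step?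

No structure was relaxed in a solvent: each number there rests on single points at the gas-phase geometries and is set against the gas phase; energies are electronic, at B3LYP-D3(BJ)/def2-SVP, the barrier counted from the complex of the two partners; 0.5 kcal/mol or less counts as about the same. The calculation gives a barrier of 22.0 kcal/mol in the gas phase. Acetonitrile lowers the barrier by 1.6 kcal/mol in the conductor-like model and lowers it by 1.9 kcal/mol in SMD. Toluene lowers the barrier by 0.8 kcal/mol in the conductor-like model and lowers it by 1.2 kcal/mol in SMD. Of the two solvents in the conductor-like model, acetonitrile gives the lower barrier, by 0.8 kcal/mol. By charge is meant the IAO charge. The labelled atoms are C6, C9, C1 and O5 of the enone chain and C2 and C8 of the ring double bond; at them C6-C2 forms, O5-C8 forms, C9-C1 rises to a double bond, C6-C9 drops to a single bond, C1-O5 drops to a single bond and C2-C8 drops to a single bond. Signs aside, the labelled atoms bear 0.11 e more charge at the transition state than at the reactant end of the path. In every 100 steps computed alike whose labelled atoms bear over 0.10 e more charge, signs aside, at the transition state, acetonitrile in the conductor-like model lowers the barrier in 64, raises it in 16 and leaves it about the same in 20: this step belongs to the 64 with the lower barrier; in SMD acetonitrile lowers this step's barrier.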